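`C[Si](C)(C)[C@H:7]1[CH:8]=[C:4](C(F)(F)F)[O:1]1`

Trimethylsilyl group on C7, trifluoromethyl group on C4, one hydrogen each on C7 and C8: that's what sits at the reacting carbons in `C[Si](C)(C)[C@H:7]1[CH:8]=[C:4](C(F)(F)F)[O:1]1>>C[Si](C)(C)/[CH:7]=[CH:8]/[C:4](C(F)(F)F)=[O:1]`. As drawn, from left to right, this step is a four-electron ring opening of a 2H-oxete.

Reactant: a four-membered ring of O1, C7, C8 and C4, with the C4-C8 double bond inside it. C4 is an alkene carbon carrying the ring oxygen O1 and the trifluoromethyl group. C7 is the saturated ring carbon, a stereocentre as drawn, bonded to silicon, hydrogen, O1 and C8. Product: an open chain, a trifluoromethyl ketone with a silyl-bearing alkene, drawn E, the silicon on C7 and the carbonyl carbon C4 on C8 lying on opposite sides. O1-C7 breaks, and that is the one bond drawn as breaking. O1-C4 rises to a double bond, the ketone carbonyl. C8-C7 rises to a double bond. C4-C8 drops to a single bond. O1 is then a terminal oxygen bound to C4 alone, and C7 is an alkene carbon with no stereocentre.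

The zero of every barrier is the reactant at its lowest located minimum; the level is B3LYP-D3(BJ)/def2-SVP throughout, and the kind of energy is electronic; the structures are the gas-phase ones throughout, and a solvent model is laid on them in single-point calculations. In a conductor-like polarizable continuum model of acetonitrile this step's barrier is 23.9 kcal/mol; in the SMD (solvation model based on density) continuum model of acetonitrile it is 24.2 kcal/mol; the shift with the change of model is +0.3 kcal/mol. Across the 318 steps counted in this class, the same change of model shifts the barrier by +0.3 kcal/mol in the median, and by +0.1 kcal/mol to +0.5 kcal/mol in eight of ten; this step belongs to those counted and lies within that span. With a further step of the class in view, add 0.3 kcal/mol to the value in the conductor-like model of acetonitrile, and the result estimates that step's barrier in the SMD model of acetonitrile, the margin being 0.2 kcal/mol, the farthest that the span runs from its median; the margin tells how well the one model's barrier can stand in for the other's, nothing on either model's accuracy; at 0.2 kcal/mol the margin is over half of the median's 0.3 kcal/mol: the rule says which way the barrier shifts rather than how far. Put to this step, the rule gives 23.9 kcal/mol plus 0.3 kcal/mol, or 24.2 kcal/mol: to the tenth the barrier computed in the SMD model of acetonitrile; had nothing been added, 0.3 kcal/mol would lie between the two.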